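In `[N-:7]=[N+:5]=[O:4].COc1ccc(C[C:3]#[CH:8])cc1>>COc1ccc(C[c:3]2[n:7][n:5][o:4][cH:8]2)cc1`, the alkyne carbon C8 bears one hydrogen, and its neighbour C3 bears a methylene group that links it to a benzene ring with a methoxy group in the para position. As drawn, from left to right, this step is a 1,3-dipolar cycloaddition of nitrous oxide to an alkyne. Nitrous oxide, `[N-:7]=[N+:5]=[O:4]`, is a chain of three atoms with O4 at one end, N7 at the other and N5 between them; N5 carries the formal positive charge and N7 the formal negative charge. The alkyne, `COc1ccc(C[C:3]#[CH:8])cc1`, presents the triple bond C8-C3 to the two ends of that chain. Two bonds form: O4-C8 joins the oxygen end to the carbon with the hydrogen, and N7-C3 joins the nitrogen end to the carbon with the methylene group. The product, `COc1ccc(C[c:3]2[n:7][n:5][o:4][cH:8]2)cc1`, is a five-membered ring with the atoms in the order C3, N7, N5, O4, C8, and it is drawn with no formal charges. C8-C3, drawn triple in the alkyne, stands in that ring beside O4-N5 and N5-N7, each drawn double in nitrous oxide. Barriers are told in electronic energy, at B3LYP-D3(BJ)/def2-SVP; every structure stays as optimised in the gas phase; a solvent model changes the energy alone; the zero of every barrier is the separated molecules. This step's barrier stands at 23.1 kcal/mol in the gas phase and at 24.1 kcal/mol in a conductor-like polarizable continuum model of toluene: the change of medium shifts the barrier by +1.0 kcal/mol. Taking the 99 counted steps of the class together, the shift of the barrier has +1.0 kcal/mol as its median and +0.8 kcal/mol to +1.3 kcal/mol as the span of eight in ten; this step, itself counted, lies within that span. Where a further step of this class comes in, add 1.0 kcal/mol to the value in the gas phase, and the result estimates that step's barrier in the conductor-like model of toluene, in most cases within 0.3 kcal/mol, the span's greatest distance from the median; such a margin leaves the continuum model's own error aside. Put to this step, the rule gives 23.1 kcal/mol plus 1.0 kcal/mol, or 24.1 kcal/mol: to the tenth the barrier computed in the conductor-like model of toluene; had nothing been added, 1.0 kcal/mol would lie between the two.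

How often such an estimate holds was counted on some computed cases of the class; for further cases it may hold less often.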